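`C[C:5]#[N+:6][O-:4].CC(=O)O[CH:3]=[C:8](C)C>>CC(=O)O[C@@H:3]1[O:4][N:6]=[C:5](C)[C:8]1(C)C`

`C[C:5]#[N+:6][O-:4].C[C:8](C)=[CH:3]C=O>>C[C:5]1=[N:6][O:4][C@@H:3](C=O)[C:8]1(C)C`

The pair shown is made of two reactions of a single class: from left to right as drawn, a 1,3-dipolar cycloaddition of a nitrile oxide to an alkene each time.

A single group distinguishes the two cases: C3 bears an acetoxy group in the acetoxy member and a formyl group in the formyl member. On the left-hand side of each reaction stand two separate molecules. One is the nitrile oxide, in which C5 carries a methyl group and is triply bonded to N6, with a positive formal charge on N6 and a negative one on the terminal O4. The other is an alkene with the double bond C8-C3, where C8 bears two methyl groups and C3 bears one hydrogen and the varied group. On the right-hand side stands one molecule, a five-membered ring of C3, O4, N6, C5 and C8, with no formal charges. It has two bonds that the left-hand side lacks, C5-C8 and O4-C3. C8-C3 drops to a single bond, and C5-N6, drawn triple on the left, is drawn double on the right. The varied group stands directly on an atom whose bonds change, on each side of the reaction: the acetoxy member joins it to C3 through an oxygen, the formyl member through the carbonyl carbon.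

For both members the reaction energy is taken between the separate, relaxed molecules of the two sides, right-hand side less left-hand side; reaction energies are ranked with their signs, the more negative being the lower, and not ranked at 1.0 kcal/mol or less apart; the reaction energies compared come from the single level B3LYP-D3(BJ)/def2-SVP, for the gas phase; the four numbers rest on the structures optimised at B3LYP-D3(BJ)/def2-SVP, on which the harmonic frequencies are computed at the same level; in the free energies the temperature is 298.15 K and each molecule is an ideal gas at 1 atm; a product that is one molecule has less free motion than the two reactants had, and only the free energy counts that loss of entropy.

The reaction energies in electronic energy are -44.1 kcal/mol (the acetoxy member) and -34.3 kcal/mol (the formyl member), so that the acetoxy member lies 9.8 kcal/mol lower.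

Taken in free energy, the reaction energy is -26.2 kcal/mol in the acetoxy member's case and -17.6 kcal/mol in the formyl member's: the acetoxy member is lower in reaction energy by 8.6 kcal/mol.

On paper, the formyl member's reaction forwards and the acetoxy member's backwards add up to an exchange, whose energy is the formyl member's reaction energy less the acetoxy member's.

As the kind of energy changes, the acetoxy member's reaction energy shifts by +17.9 kcal/mol, the formyl member's by +16.7 kcal/mol; that takes the difference from +9.8 kcal/mol to +8.6 kcal/mol: a change of 1.2 kcal/mol.

Within the class (865 counted pairs from 961 reactions), a pair's difference changes by a median of 0.5 kcal/mol, against 17.2 kcal/mol for a reaction energy alone, both as sizes; in eight pairs out of ten the change is 1.0 kcal/mol or less; for the 624 pairs that can be ranked in electronic energy, the ranking in free energy is the same in 553, reversed in none and too close to call in 71; this pair is part of that count.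

If a further pair from the class is to be judged, the difference in free energy can be put equal to the one in electronic energy, a rule that is off by 1.0 kcal/mol or less eight times out of ten; of the 624 ranked pairs the ranking survives in 553; for a single reaction energy the median shift is 17.2 kcal/mol, two times the difference's 0.5 kcal/mol or more; what is measured is the change of the kind of energy, not the error of the harmonic treatment.

For this pair the rule is off by 1.2 kcal/mol, a miss outside the 1.0 kcal/mol that covers eight pairs in ten; and the acetoxy member keeps the lower reaction energy from electronic energy to free energy.

How often such an estimate holds was counted on some computed cases of the class; for further cases it may hold less often.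

On the same geometries the more reliable ωB97M-V/def2-TZVP gives electronic reaction energies of -52.6 kcal/mol for the acetoxy member and -44.1 kcal/mol for the formyl member.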